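A: The forecaster saw the two drawn structures, the list of bonds that change, and the method. It saw no geometry of the saddle point and no energy. The starting material is `C[C:5](=[O:4])O[C:9](N)=[C:8](C)C`, open-chain, and the product is `CC1(C)OC2(C)OC12N`, with two small rings sharing an edge.

B: Which bonds have to move?

A: Two bonds are new. C9-C5 forms, and with the ester oxygen already bridging those two carbons a ring of three atoms closes. C8-O4 forms, and a ring of four atoms closes. C9-C8 drops to a single bond, and C5-O4 drops to a single bond. The four reacting atoms make up a four-membered ring at the transition state.

B: How did the forecaster reason from that?

A: The forecaster reasoned that the pairing of atoms ran against the polarity it assigned to them. It thought that no charge-separated route would help. The forecaster expected a four-centre rearrangement with poor overlap, and it expected a very large barrier on that ground.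

B: And the position of the saddle point?

A: The forecaster judged that the product would lie high above the reactant, since two small rings are made and both double bonds are given up. It expected a late transition state for that reason, with both new bonds advanced.

B: Did it treat the two new bonds alike?

A: The forecaster argued that C9 and C5 should already be held close by the shared oxygen. It guessed that this contact would be the shorter one, and it guessed that the contact of C8 with O4 would be the longer one.

B: Then the geometry. What does the calculation give?

A: The saddle point shows C9-C5 at 1.57 Å and C8-O4 at 2.24 Å at the transition state, and it has a single imaginary frequency of 882i cm-1. For reference, the product has a C9-C5 distance of 1.45 Å at the product end of the path and a C8-O4 distance of 1.48 Å.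

B: How far have the bonds changed there?

A: A convention is needed for that: bond orders are Wiberg bond orders in the IAO basis and charges are IAO charges, at B3LYP-D3(BJ)/def2-SVP. By that count, the bond order of C8-O4 at the transition state, 0.25, is smaller than that of C9-C5, 0.69. On average, the two forming bonds have made 51% of their change in bond order on average at the transition state. As for the course of the path, along the path the bonds change in one stage.

B: Now the energies. On what footing?

A: For all of them, the level is ωB97M-V/def2-TZVP//B3LYP-D3(BJ)/def2-SVP in the gas phase and the energies are given in electronic energy, unless something else is named; a barrier is counted from the minimum at the reactant end of the path. The calculation gives a 75.6 kcal/mol barrier in electronic energy above the minimum at the reactant end of the path at ωB97M-V/def2-TZVP//B3LYP-D3(BJ)/def2-SVP in the gas phase.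

B: And the product end?

A: The calculation gives a reaction energy of 33.5 kcal/mol in electronic energy between the minima at the two ends of the path at ωB97M-V/def2-TZVP//B3LYP-D3(BJ)/def2-SVP in the gas phase.

B: Do the other functionals tell of another height?

A: The same saddle point gives a barrier in electronic energy above the minimum at the reactant end of the path in the gas phase of 77.1 kcal/mol at B3LYP-D3(BJ)/def2-SVP, 78.6 kcal/mol at M06-2X/def2-TZVP and 75.6 kcal/mol at ωB97M-V/def2-TZVP.

B: Take the guesses one at a time. The carbon-carbon contact?

A: The blind forecast of 1.78 Å for C9-C5 at the transition state came out 0.21 Å too long.

B: The carbon-oxygen contact?

A: The forecast of 2.00 Å for C8-O4 came out 0.24 Å too short.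

B: The place of the saddle point on the path?

A: The blind forecast that the transition state would be late does not hold: the saddle point is central.

B: And the height?

A: The blind forecast of 55.0 kcal/mol for the barrier in electronic energy above the minimum at the reactant end of the path at ωB97M-V/def2-TZVP//B3LYP-D3(BJ)/def2-SVP in the gas phase came out 20.6 kcal/mol too low.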